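Two bonds have to be made in `CO[C:9]1=[CH:4][CH:3]=[CH:2]C1.CCC[CH:1]=[O:8]>>CCC[C@H:1]1[C@:9]2(OC)C[C@@H:2]([CH:3]=[CH:4]2)[O:8]1`: C9-C1 and C2-O8. No bond is lost outright, but the double bonds have to be reshuffled. C1 is the aldehyde carbon and carries the propyl group, and O8 is its oxygen. In the other partner, C9 carries the methoxy group and is double-bonded to C4, C2 is double-bonded to C3, and a methylene closes the five-membered ring between C2 and C9. On the way over, C1-O8 drops to a single bond, and so do C9-C4 and C3-C2, while C4-C3 rises to a double bond. In the product, C2 and C9 are linked three ways: through the methylene, through C3 and C4, and through O8 and C1.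

As drawn, from left to right, this step is a hetero-Diels-Alder reaction of a diene with a heterodienophile.

The saddle point and the minima on both sides were optimised at B3LYP-D3(BJ)/def2-SVP, and every other level here is a single point on those structures. At the saddle point the reacting atoms form a ring of six atoms, and the shape is endo, with propyl as the reference group. How high is the barrier to reach it? And what do the other levels make of that saddle point?

The setting, unless another is named: electronic energy, B3LYP-D3(BJ)/def2-SVP, the gas phase, with a barrier measured from the separated molecules. The level that found the structures yields a barrier of 21.5 kcal/mol at B3LYP-D3(BJ)/def2-SVP in the gas phase, in electronic energy, above the separated molecules. One single point comes out at a barrier of 24.5 kcal/mol at M06-2X/6-311+G(d,p)//B3LYP-D3(BJ)/def2-SVP in the gas phase, in electronic energy, above the separated molecules. The other one gives a barrier of 21.2 kcal/mol at PBE0-D3(BJ)/def2-TZVP//B3LYP-D3(BJ)/def2-SVP in the gas phase, in electronic energy, above the separated molecules.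

What lies between the two ends of the step? The calculation starts from a -4.4 kcal/mol reaction energy at B3LYP-D3(BJ)/def2-SVP in the gas phase, in electronic energy, between the separate, relaxed molecules of the two sides. Next comes a -7.4 kcal/mol reaction energy at M06-2X/6-311+G(d,p)//B3LYP-D3(BJ)/def2-SVP in the gas phase, in electronic energy, between the separate, relaxed molecules of the two sides. The remaining entry is a -8.1 kcal/mol reaction energy at PBE0-D3(BJ)/def2-TZVP//B3LYP-D3(BJ)/def2-SVP in the gas phase, in electronic energy, between the separate, relaxed molecules of the two sides.

Back to the barrier, and how far apart the levels lie. Taking the single points in the same order, from B3LYP-D3(BJ)/def2-SVP to M06-2X/6-311+G(d,p)//B3LYP-D3(BJ)/def2-SVP the barrier, counted from the separated molecules, rises by 3.0 kcal/mol; both barriers are in electronic energy in the gas phase. For the remaining single point, from B3LYP-D3(BJ)/def2-SVP to PBE0-D3(BJ)/def2-TZVP//B3LYP-D3(BJ)/def2-SVP the barrier, counted from the separated molecules, moves by 0.3 kcal/mol: the two values count as about the same; both barriers are in electronic energy in the gas phase.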